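The reactant is a saturated five-membered ring that holds two nitrogen atoms, one oxygen atom and two carbon atoms; one ring nitrogen bears a methyl group, and one ring carbon bears a methyl group and an amino group. The whole step reads `C[N:5]1[O:8][CH2:3][C:2](C)(N)[NH:1]1>>C/[N:5]=[O+:8]/[CH2-:3].C[C:2](=[NH2+])[NH-:1]`. The ring opens into two fragments, each drawn with a pair of opposite formal charges: C2-C3 breaks and N5-N1 breaks, while in the drawing N5-O8 and the bond from C2 to the amino nitrogen go from single to double. In the calculation, where the path ends, the product molecules lie side by side in one complex.

Bond by bond, the Wiberg order (IAO basis, at B3LYP-D3(BJ)/def2-SVP) at the reactant end of the path, then at the transition state, then at the product end: C2-C3 0.93, 0.33, 0.00; N5-N1 1.06, 0.32, 0.00; C3-O8 0.98, 1.20, 1.41; C2-N1 0.95, 1.53, 1.76. C2-C3 is the carbon-carbon bond of the ring and N5-N1 its nitrogen-nitrogen bond, and for these two the computed orders show that none of the bonds that form or break is clearly ahead at the transition state: each has gone through 64% to 70% of its change in bond order. A synchronicity of 1 would mean that the bonds that form or break (C2-C3 and N5-N1) have all gone through the same share of their change in bond order at the transition state; it is 0.96, and the bonds that only change their order are not counted in it.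

Atom by atom, the IAO charge, at B3LYP-D3(BJ)/def2-SVP, in e at the reactant end of the path, the transition state, the product end: C3 -0.06, -0.13, -0.11; C2 0.23, 0.24, 0.27; N1 -0.31, -0.45, -0.54; N5 -0.01, -0.14, -0.26; O8 -0.36, -0.10, -0.01. N1 is the ring nitrogen that carries a hydrogen and stays with the amidine fragment, drawn there with a negative formal charge; N5 is the methyl-bearing nitrogen, which stays with the oxygen-containing fragment. According to the calculation, the two largest shifts toward negative charge among the labelled atoms on the way to the transition state are N1's and N5's: 0.14 e and 0.13 e. O8 is the ring oxygen, placed between N5 and the methylene carbon C3 and drawn with a positive formal charge in the product; among the labelled atoms O8 has become more positive by 0.26 e on the way to the transition state, more than any other. Added up over the changing bonds that end at one atom, the Wiberg orders at the reactant end of the path, at the transition state and at the product end come to: N1 (N5-N1 and C2-N1): 2.01, 1.85, 1.76, at the transition state neither lowest nor highest by as much as 0.10.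

For the opening of the ring into its two fragments the calculation gives a barrier of 63.7 kcal/mol in electronic energy above the minimum at the reactant end of the path at ωB97M-V/def2-TZVP//B3LYP-D3(BJ)/def2-SVP in the gas phase.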